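Which bonds are gone and which are new on passing from the bridged bicyclic molecule below to its two products? In `CC(=O)N[C@H]1C[C@@H:4]2[CH:8]=[CH:9][C@H:3]1[N:6]=[N:5]2` the reacting carbons C3 and C4 are bridgeheads, each bearing one hydrogen; the ring carbon beside C3 carries the nitrogen of an acetamide group, and the ring carbon beside C4 is a methylene. The product side holds the diene `CC(=O)N[C@H]1C[CH:4]=[CH:8][CH:9]=[CH:3]1` and dinitrogen `[N:5]#[N:6]`. As drawn, from left to right, this step is a retro-Diels-Alder loss of dinitrogen from the bridged adduct of an azine and an alkene or allene.

Three bridges of two atoms each span C3 and C4 in the reactant: N5 and N6, joined by a double bond; C8 and C9, also joined by a double bond; and the saturated pair that holds the acetamide group. Two bonds break, C4-N5 and N6-C3, and these are the only ties between the nitrogen bridge and the carbon frame. N5 and N6 leave as one molecule, in which N5-N6 rises to a triple bond. The six-membered carbon ring stays behind as the second molecule. In it C4-C8 rises to a double bond, C3-C9 rises to a double bond, and C9-C8 drops to a single bond. No bond forms between atoms that were unbonded in the reactant. C3 and C4 are stereocentres as drawn on the reactant side and carry no stereo mark on the product side, where they are the two ends of the diene.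

For both reaction energies the reactant side's energy is taken off the product side's: a difference between the separate, relaxed molecules of the two sides; throughout this class one molecule becomes two; a single level serves throughout, B3LYP-D3(BJ)/def2-SVP in the gas phase, for geometries and harmonic frequencies too. In electronic energy the reaction energy is -35.1 kcal/mol, with zero-point energy -39.1 kcal/mol: this step's correction comes to -4.0 kcal/mol. Every vibration keeps some energy even at absolute zero, its zero-point energy; where one molecule splits, some of its vibrations turn into translation and rotation of the two parts, which takes from the product side's zero-point energy. Leaving the class aside and counting all 8,144 computed steps in which one molecule becomes two, none larger than 24 non-hydrogen atoms, the median of the corrections is -3.8 kcal/mol and four in five fall between -5.0 kcal/mol and -2.4 kcal/mol; for a step whose class is not counted, that gives: electronic reaction energy less 3.8 kcal/mol, margin 1.4 kcal/mol. Set apart as this class, 538 counted steps show a median correction of -4.1 kcal/mol, with -4.4 kcal/mol to -3.8 kcal/mol for four in five; this step's own correction lies inside that range. For a further step of the class: take 4.1 kcal/mol off its electronic reaction energy to obtain the one with zero-point energy; margin 0.3 kcal/mol, that range's farthest reach from its median; the two margins come from how far the corrections scatter; the error of the level itself is in neither. For this step the count of molecules alone leads to -38.9 kcal/mol, the calculation to -39.1 kcal/mol: a gap of 0.2 kcal/mol, inside the count's margin of 1.4 kcal/mol. By the class's median, -35.1 kcal/mol less 4.1 kcal/mol, the estimate for this step is -39.2 kcal/mol: a gap of 0.1 kcal/mol to the computed -39.1 kcal/mol, inside the class's margin of 0.3 kcal/mol; the nearer estimate is the class's.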